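`O=[S:4]1CCC1.O=[N+]([O-])c1ccc([C:2](=[O:1])[O:9][OH:8])cc1`

Four bonds carry this case: S4-O8 and H8-O1 have to be made, O8-H8 and O8-O9 have to be broken, and you can find each of them in the reaction as drawn: `O=[S:4]1CCC1.O=[N+]([O-])c1ccc([C:2](=[O:1])[O:9][OH:8])cc1>>O=[S:4]1(=[O:8])CCC1.O=[N+]([O-])c1ccc([C:2]([OH:1])=[O:9])cc1`.

Start on the left. S4 stands in a four-membered ring with three carbons and already carries one oxygen. C2 holds O1 by a double bond and O9 by a single bond, O9 is tied to O8, and O8 carries H8. What does S4 gain on the right? A second oxygen, O8. And where does H8 end up? On O1. On the acid side, O9-C2 rises to a double bond and C2-O1 drops to a single bond. The nitro group on the benzene ring is drawn alike on both sides.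

The step drawn here, read from left to right, is an oxidation of a sulfoxide to a sulfone by a peracid. The barrier is computed for the neutral sulfoxide and the neutral peracid in the gas phase, so it gives no rate, and this step alone does not show how a sulfoxide compares with its sulfide.

So what can you ask of the calculation? The saddle point and the minima on both sides were optimised at B3LYP-D3(BJ)/def2-SVP, and every other level here is a single point on those geometries. How high is the barrier at each level? And how large is each shift against the geometry's own level?

One word on the energies: what follows is electronic energy at B3LYP-D3(BJ)/def2-SVP in the gas phase, with each barrier counted from the separated molecules, wherever nothing else is named. Take the geometry's own level to begin with, where this oxygen transfer has a barrier that comes to 4.1 kcal/mol above the separated molecules, in electronic energy at B3LYP-D3(BJ)/def2-SVP in the gas phase. Next comes a barrier that comes to 3.1 kcal/mol above the separated molecules, in electronic energy at B3LYP-D3(BJ)/6-31G(d)//B3LYP-D3(BJ)/def2-SVP in the gas phase. The last level in line brings a barrier that comes to 8.7 kcal/mol above the separated molecules, in electronic energy at PBE0-D3(BJ)/def2-TZVP//B3LYP-D3(BJ)/def2-SVP in the gas phase.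

Now look at the whole step, from sulfoxide and peracid to the two products. Here you start from a -52.2 kcal/mol reaction energy between the separate, relaxed molecules of the two sides, in electronic energy at B3LYP-D3(BJ)/def2-SVP in the gas phase. Beside it stands a -54.5 kcal/mol reaction energy between the separate, relaxed molecules of the two sides, in electronic energy at B3LYP-D3(BJ)/6-31G(d)//B3LYP-D3(BJ)/def2-SVP in the gas phase. The list closes with a -71.1 kcal/mol reaction energy between the separate, relaxed molecules of the two sides, in electronic energy at PBE0-D3(BJ)/def2-TZVP//B3LYP-D3(BJ)/def2-SVP in the gas phase.

Back to the barrier, then, and to the shifts, in the same order of levels. Set against B3LYP-D3(BJ)/def2-SVP, B3LYP-D3(BJ)/6-31G(d)//B3LYP-D3(BJ)/def2-SVP moves the barrier, counted from the separated molecules, by 1.0 kcal/mol: the two values count as about the same; both barriers are in electronic energy in the gas phase. Set against B3LYP-D3(BJ)/def2-SVP, PBE0-D3(BJ)/def2-TZVP//B3LYP-D3(BJ)/def2-SVP raises the barrier, counted from the separated molecules, by 4.6 kcal/mol; both barriers are in electronic energy in the gas phase.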